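What sits around the reacting atoms? The cyclobutanone `O=[C:9]1[CH2:4][CH:6](Cl)[CH2:2]1` is drawn as a ring of four carbon atoms. C9 carries the carbonyl oxygen and C6 carries the chlorine. The two methylene carbons, C2 and C4, each stand between those two.

Which bonds have to change? C4-C6 breaks and C2-C9 breaks. C4-C9 rises to a double bond, and C6-C2 rises to a double bond. C9 leaves with C4 as `C=C=O`, and C6 leaves with C2 as `C=CCl`, which keeps the chlorine. The step drawn here, read from left to right, is a [2+2] cycloreversion of a cyclobutanone to a ketene and an alkene.

What should this cost, judged from the structures alone? The forecaster reasoned that the step trades two carbon-carbon sigma bonds for two pi bonds. It judged that the relief from opening the ring would not cover that price, so it expected the products to lie clearly uphill of the reactant.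

What should shape the barrier? The forecaster reasoned that the transition state would have to twist, with one breaking bond stretching well ahead of the other. It argued that the chlorine on C6 would support positive character on that carbon through lone pair donation. That help should ease the barrier somewhat.

How high does the barrier come out? For what follows, the level is ωB97M-V/def2-TZVP//B3LYP-D3(BJ)/def2-SVP in the gas phase and the energies are given in electronic energy, unless something else is named; a barrier is counted from the reactant at its lowest located minimum. The calculation finds a 57.8 kcal/mol barrier in electronic energy above the reactant at its lowest located minimum at ωB97M-V/def2-TZVP//B3LYP-D3(BJ)/def2-SVP in the gas phase. The blind forecast of 58.0 kcal/mol for the barrier in electronic energy above the reactant at its lowest located minimum at ωB97M-V/def2-TZVP//B3LYP-D3(BJ)/def2-SVP in the gas phase was 0.2 kcal/mol too high, which counts as a hit.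

And the two sides of the reaction? Between them the calculation places a reaction energy of 26.8 kcal/mol in electronic energy between the separate, relaxed molecules of the two sides at ωB97M-V/def2-TZVP//B3LYP-D3(BJ)/def2-SVP in the gas phase. The blind forecast of 30.0 kcal/mol for the reaction energy in electronic energy between the separate, relaxed molecules of the two sides at ωB97M-V/def2-TZVP//B3LYP-D3(BJ)/def2-SVP in the gas phase was 3.2 kcal/mol too high.

How does this one saddle point read on other levels? With the saddle point and the minima on both sides kept as optimised at B3LYP-D3(BJ)/def2-SVP, the barrier in electronic energy above the reactant at its lowest located minimum in the gas phase comes to 51.4 kcal/mol at B3LYP-D3(BJ)/def2-SVP, 47.9 kcal/mol at B3LYP-D3(BJ)/def2-TZVP, 60.5 kcal/mol at M06-2X/6-31G(d), 55.5 kcal/mol at M06-2X/def2-TZVP and 57.8 kcal/mol at ωB97M-V/def2-TZVP. Three shifts set these energies against the level of the geometry. For the first of them, going from B3LYP-D3(BJ)/def2-SVP to B3LYP-D3(BJ)/def2-TZVP//B3LYP-D3(BJ)/def2-SVP, in electronic energy in the gas phase, lowers the barrier, counted from the reactant at its lowest located minimum, by 3.6 kcal/mol. With the same geometries again, going from B3LYP-D3(BJ)/def2-SVP to M06-2X/6-31G(d)//B3LYP-D3(BJ)/def2-SVP, in electronic energy in the gas phase, raises the barrier, counted from the reactant at its lowest located minimum, by 9.0 kcal/mol. For the remaining pair, going from B3LYP-D3(BJ)/def2-SVP to M06-2X/def2-TZVP//B3LYP-D3(BJ)/def2-SVP, in electronic energy in the gas phase, raises the barrier, counted from the reactant at its lowest located minimum, by 4.1 kcal/mol.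

What does a continuum medium do to the barrier? Two continuum models stand for each of two solvents. Starting with the first of the solvents, going from the gas phase to a conductor-like polarizable continuum model of acetonitrile at B3LYP-D3(BJ)/def2-SVP, in electronic energy, lowers the barrier, counted from the reactant at its lowest located minimum, by 1.9 kcal/mol. With the second model of that solvent, going from the gas phase to the SMD (solvation model based on density) continuum model of acetonitrile at B3LYP-D3(BJ)/def2-SVP, in electronic energy, moves the barrier, counted from the reactant at its lowest located minimum, by 0.4 kcal/mol, which counts as about the same. Turning to the other solvent, going from the gas phase to a conductor-like polarizable continuum model of toluene at B3LYP-D3(BJ)/def2-SVP, in electronic energy, moves the barrier, counted from the reactant at its lowest located minimum, by 0.9 kcal/mol, which counts as about the same. With its second model, going from the gas phase to the SMD (solvation model based on density) continuum model of toluene at B3LYP-D3(BJ)/def2-SVP, in electronic energy, moves the barrier, counted from the reactant at its lowest located minimum, by 0.7 kcal/mol, which counts as about the same.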